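`CC(C)/[C:4](=[CH:5]/[CH-:3][N+:7](C)=[CH2:6])[CH3:8]`

A: H8-C6 has to form and H8-C8 has to break. The step as drawn is `CC(C)/[C:4](=[CH:5]/[CH-:3][N+:7](C)=[CH2:6])[CH3:8]>>CC(C)[C:4](/[CH:5]=[CH:3]\[N:7](C)[CH3:6])=[CH2:8]`.

B: Where are those two carbons in the reactant?

A: C8 is the methyl carbon on C4, which also bears the isopropyl group. C6 is the methylene carbon on N7, which also bears a methyl group. The chain from C8 to C6 runs through C4, C5, C3 and N7, so H8 has to cross from one end of that chain to the other.

B: And the chain itself, what does the drawing ask of it?

A: C8-C4 rises to a double bond and C5-C3 rises to a double bond. C4-C5 drops to a single bond, and N7-C6 drops to a single bond. In the reactant N7 carries a formal positive charge and C3 a formal negative charge; the drawn product carries neither. C6 ends up as a methyl carbon on N7, C8 as a methylene carbon on C4.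

B: What do we call the step?

A: The step drawn here, read from left to right, is a [1,6] shift of hydrogen from a methyl group, cis to the dipole on the far carbon of the vinyl group, to the methylene end of a vinyl azomethine ylide, giving an N-methyl-1-aminodiene.

B: Then I want H8 traced along the path from the reactant end. In what terms do we read it?

A: Unless something else is named, an energy here is an electronic energy at B3LYP-D3(BJ)/def2-SVP in the gas phase and a barrier is counted from the minimum at the reactant end of the path. Bond orders are Wiberg bond orders in the IAO basis.

B: Take H8 between C8 and C6. Where does it stand on the climb?

A: 25% of the way along the stretch of the path in which the bonds change, the electronic energy at B3LYP-D3(BJ)/def2-SVP in the gas phase lies 2.4 kcal/mol above the minimum at the reactant end of the path; H8-C6 measures 1.74 Å (bond order 0.17), H8-C8 measures 1.16 Å (0.76).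

B: Where does the transition state lie for H8 on its way from C8 to C6?

A: 42% of the stretch of the path in which the bonds change lies before the transition state.

B: How far have H8-C6 and H8-C8 come at that transition state?

A: The two forming and breaking bonds have made 35% of their change in bond order at the transition state, on average: by that measure (under 40% early, over 60% late) it is early; where it lies on the way, in per cent of the stretch, is another measure.

B: How high is the climb for H8?

A: The climb for H8 comes out as a barrier of 3.7 kcal/mol at B3LYP-D3(BJ)/def2-SVP in the gas phase, in electronic energy, above the minimum at the reactant end of the path. Beside it, for the same shift of H8, stands a barrier of 6.6 kcal/mol at ωB97M-V/def2-TZVP//B3LYP-D3(BJ)/def2-SVP in the gas phase, in electronic energy, above the minimum at the reactant end of the path.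

B: Now look at C8 again, on the other side of the transition state. What does H8-C8 measure there?

A: 76% of the way along the stretch of the path in which the bonds change, the electronic energy at B3LYP-D3(BJ)/def2-SVP in the gas phase lies 10.8 kcal/mol below the minimum at the reactant end of the path; H8-C6 measures 1.12 Å (bond order 0.83), H8-C8 measures 1.76 Å (0.11). The point at 76% of that stretch is not the path's end: its energy stands 11.5 kcal/mol above the minimum at the product end of the path. The calculation gives a reaction energy of -22.3 kcal/mol at B3LYP-D3(BJ)/def2-SVP in the gas phase, in electronic energy, between the minima at the two ends of the path.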